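What is actually drawn here? `CC[N+:5](=[CH2:2])[O-:4].C[C:6](C)=[N:1]CC#N>>CC[N:5]1[CH2:2][C:6](C)(C)[N:1](CC#N)[O:4]1` On the left, N5 bears an ethyl group and a formal positive charge. It is bonded to O4, which bears the formal negative charge, and it has a double bond to the methylene end C2, which has no substituent beyond its hydrogens. In the other molecule, C6 bears two methyl groups and has a double bond to N1, and N1 bears the cyanomethyl group. The cyano group itself stands one carbon away from N1. Two bonds form, C2-C6 and O4-N1. C2-N5 drops to a single bond, and C6-N1 drops to a single bond. The product holds a five-membered ring. As drawn, from left to right, this step is a 1,3-dipolar cycloaddition of a nitrone to an imine. This way round is one of two ways in which these two partners could add; calculation alone does not settle which way such partners take in an experiment.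

The saddle point in question has the exo shape. A sceptic wants three things known about it. How high is it? From which zero is that height counted? Does the height stay put when the method for the energy changes? None of these can be read off the drawing, and a single figure with no zero attached answers none of them.

Any height needs a convention: here the level is ωB97M-V/def2-TZVP//B3LYP-D3(BJ)/def2-SVP in the gas phase, energies are told in electronic energy and a barrier is measured from the separated molecules, save where something else is named. On that footing the step has a barrier of 23.5 kcal/mol at ωB97M-V/def2-TZVP//B3LYP-D3(BJ)/def2-SVP in the gas phase, in electronic energy, above the separated molecules.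

Are separated molecules the only sensible place to begin? The two partners also form a complex, a minimum of its own at the reactant end of the path. What height does the saddle point have from there? The step has a barrier of 31.0 kcal/mol at ωB97M-V/def2-TZVP//B3LYP-D3(BJ)/def2-SVP in the gas phase, in electronic energy, above the complex of the two partners.

What separates the two zeros at the level of the geometry itself? Counted from the complex of the two partners the barrier in electronic energy at B3LYP-D3(BJ)/def2-SVP in the gas phase is 10.4 kcal/mol higher than counted from the separated molecules. Keep basis-set superposition in mind: with a double-zeta basis, partners that sit close use each other's basis functions, so the complex and the saddle point both come out a few kcal/mol too low relative to the separated molecules.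

That leaves the method. The saddle point and the minima now stay exactly as they are, and the energy alone is evaluated anew. What does each method give? In the calculation, the barrier in electronic energy above the separated molecules in the gas phase, always with the saddle point and the minima on both sides as optimised at B3LYP-D3(BJ)/def2-SVP, comes to 15.9 kcal/mol at B3LYP-D3(BJ)/def2-SVP, 23.2 kcal/mol at B3LYP-D3(BJ)/def2-TZVP, 22.5 kcal/mol at M06-2X/6-311+G(d,p), 22.1 kcal/mol at ωB97X-D/6-311+G(d,p) and 23.5 kcal/mol at ωB97M-V/def2-TZVP.

How large is each shift against the level that produced the geometries? Set against B3LYP-D3(BJ)/def2-SVP, B3LYP-D3(BJ)/def2-TZVP//B3LYP-D3(BJ)/def2-SVP raises the barrier, counted from the separated molecules, by 7.3 kcal/mol; both barriers are in electronic energy in the gas phase. Likewise, set against B3LYP-D3(BJ)/def2-SVP, M06-2X/6-311+G(d,p)//B3LYP-D3(BJ)/def2-SVP raises the barrier, counted from the separated molecules, by 6.6 kcal/mol; both barriers are in electronic energy in the gas phase. The third comparison runs the same way: set against B3LYP-D3(BJ)/def2-SVP, ωB97X-D/6-311+G(d,p)//B3LYP-D3(BJ)/def2-SVP raises the barrier, counted from the separated molecules, by 6.2 kcal/mol; both barriers are in electronic energy in the gas phase.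

One question remains for a careful reader: where does the step lead, once the ring has closed?

The step has a reaction energy of 15.8 kcal/mol at B3LYP-D3(BJ)/def2-SVP in the gas phase, in electronic energy, between the minima at the two ends of the path. It also has a reaction energy of 10.6 kcal/mol at ωB97M-V/def2-TZVP//B3LYP-D3(BJ)/def2-SVP in the gas phase, in electronic energy, between the minima at the two ends of the path.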